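In `C[N:7](C)[CH2:8]/[N:3]=[CH:5]\N>>C[N:7](C)[CH:5](N)[N:3]=[CH2:8]`, N7-C5 has to be made and C8-N7 broken: how large is the barrier of this step in each of two kinds of calculation, where does the difference between them stand among steps of its class, and what allowance does a next step of that class need? In this step, as in every member of its class, a carbon-nitrogen bond forms, a carbon-nitrogen bond breaks, a carbon-nitrogen single bond becomes a double bond and a carbon-nitrogen double bond becomes a single bond; the members are steps that start from one molecule, all from a public data set and recomputed here. Of a structure only the changing bonds, and which of them have an atom in common, decide on membership; 10 non-hydrogen atoms is the largest member's size. The reactant, as drawn, is a neutral open chain with no ring in it. N7 carries two methyl groups and is bonded to the methylene carbon C8, and C8 is bonded to N3. N3 is joined by a double bond to C5, and C5 carries one hydrogen and an amino group. N7 and C5 start with C8 and N3 between them. In the step the dimethylamino group leaves C8 for C5. C5-N3 drops to a single bond and C8-N3 rises to a double bond. At the saddle point N7, C8, N3 and C5 form a ring of four atoms. The product has C5 as a saturated carbon bearing the dimethylamino group, the amino group, N3 and its hydrogen, and C8 as a methylene end doubly bonded to N3. Both barriers are electronic energies in the gas phase, counted from the minimum at the reactant end of the path, on geometries from B3LYP-D3(BJ)/def2-SVP. -1.0 kcal/mol: by so much this step's barrier moves from M06-2X/def2-TZVP, 66.1 kcal/mol, to ωB97M-V/def2-TZVP, 65.1 kcal/mol. The 116 steps of its class computed alike show -1.6 kcal/mol in the median for that change, eight of ten between -2.4 kcal/mol and -0.6 kcal/mol: this step lies inside that span. A next step of this class computed alike: its barrier at M06-2X/def2-TZVP plus the class's median, give or take 1.0 kcal/mol, is what to expect at ωB97M-V/def2-TZVP: it held in eight of ten or more of these steps. Left as it stands, this step's 66.1 kcal/mol at M06-2X/def2-TZVP lies 1.0 kcal/mol from its barrier at ωB97M-V/def2-TZVP; once the median is added the distance is 0.6 kcal/mol (the sum: 64.5 kcal/mol): within the allowance. This step is itself among the 116 steps counted.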